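Exam question: what separates the boat path from the chair path in the rearrangement of `C=C(OC)OCC(=C)c1ccco1` into `C=C(CCC(=O)OC)c1ccco1`?

Both paths start from the same structure, `CO[C:9](=[CH2:4])[O:8][CH2:2][C:1](c1ccco1)=[CH2:7]`, end in the same product, and make and break the same bonds. What differs is the shape of the transition state, where the reacting atoms form a ring of six atoms: a boat on one path, a chair on the other.

The chain can be read off the drawing. C4 is a methylene end, doubly bonded to C9. C9 carries a methoxy group and O8. O8 is joined to C2, and C2 to C1. C1 bears the furan ring and is doubly bonded to the second methylene end, C7. Written with labels, the change on both paths is `CO[C:9](=[CH2:4])[O:8][CH2:2][C:1](c1ccco1)=[CH2:7]>>CO[C:9]([CH2:4][CH2:7][C:1](c1ccco1)=[CH2:2])=[O:8]`. C4-C7 forms and joins the two methylene ends. O8-C2 breaks. C9-O8 rises to a double bond, and C9 becomes the carbonyl carbon of a methyl ester. C2-C1 rises to a double bond, and C2 becomes the new methylene end on the carbon that bears the furan ring. C4-C9 drops to a single bond, and C1-C7 drops to a single bond. The methoxy group and the furan ring stay attached throughout.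

In what follows, the charges are IAO charges and the bond orders are of Wiberg's kind, in the IAO basis, at B3LYP-D3(BJ)/def2-SVP. How long are C4-C7 and O8-C2 at each transition state? Where do the two transition states stand on the way from reactant to product? How high is each barrier, and what differs between the two saddle points?

Take the boat path. Its saddle point shows lengths of 2.39 Å for C4-C7 and 1.79 Å for O8-C2 at the boat transition state. The chair saddle point has lengths of 2.33 Å for C4-C7 and 1.78 Å for O8-C2 at the chair transition state. As for the position along the path, the transition state is early in both paths.

The heights come next. Barriers are counted from the reactant at its lowest located minimum; unless something else is named they are given in electronic energy, in the gas phase, at ωB97M-V/def2-TZVP//B3LYP-D3(BJ)/def2-SVP. Both barriers stand in one comparison of the two paths. Going from the chair path to the boat path raises the barrier in electronic energy above the reactant at its lowest located minimum at ωB97M-V/def2-TZVP//B3LYP-D3(BJ)/def2-SVP in the gas phase by 2.2 kcal/mol, from 24.3 kcal/mol to 26.5 kcal/mol. As the verdict on the fork, the chair path is favoured over the boat path, of the paths computed. The two paths end in the same molecule, and the calculation sets them side by side there too: the reaction energy in electronic energy between the separate, relaxed molecules of the two sides at ωB97M-V/def2-TZVP//B3LYP-D3(BJ)/def2-SVP in the gas phase on the chair path, -37.3 kcal/mol, and that on the boat path, -37.3 kcal/mol, are about the same.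

The structures at the two saddle points can now be placed next to each other. The two paths are about the same in the O8-C2 distance, the charge on O8, the charge on C2 and the charge on C7, all at the transition state. How long is the new bond between the methylene ends on each path? C4-C7 at the boat transition state, 2.39 Å, is longer than that bond at the chair transition state, 2.33 Å. And what of the charge on the methylene end C4, the atom that meets C7? The charge on C4 at the chair transition state, -0.35 e, is more positive than that at the boat transition state, -0.38 e.

The barriers can also be read at the level used for the geometries: the barrier in electronic energy above the reactant at its lowest located minimum at B3LYP-D3(BJ)/def2-SVP in the gas phase on the chair path, 20.4 kcal/mol, and that on the boat path, 21.4 kcal/mol, are about the same.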